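`C/[N:4]=[N+:9](\C)[N-:6]C(=O)C(F)(F)F.C[C:3]#[CH:5]>>C[N:4]1[N:9](C)[N:6](C(=O)C(F)(F)F)[CH:5]=[C:3]1C`

`CC[N-:6]/[N+:9](C)=[N:4]/C.C[C:3]#[CH:5]>>CC[N:6]1[N:9](C)[N:4](C)[C:3](C)=[CH:5]1`

The two reactions shown share their class: either one, taken from left to right as drawn, is a 1,3-dipolar cycloaddition of an azimine to an alkyne.

One swap separates the two drawings: N6 carries a trifluoroacetyl group in the trifluoroacetyl member and an ethyl group in the ethyl member. Left-hand side of each: an azimine, a chain of N4, N9 and N6, with N4 double-bonded to N9, a positive charge on N9, a negative charge on N6 and a methyl group on each of N4 and N9. Beside it stands the alkyne, with the triple bond C3-C5, a methyl group on C3 and a hydrogen on C5. Right-hand side of each: one neutral five-membered ring, running N4, N9, N6, C5, C3 and back to N4. New on the right are the bonds N4-C3 and N6-C5, both between the two molecules of the left. No bond is lost outright: N4-N9 drops to a single bond, C3-C5 drops to a double bond, and the two formal charges are gone. The changed group sits directly on N6 on both sides, on an atom that gains a new bond: on the left on the negative end of the chain, on the right on a ring nitrogen joined to C5. It is attached through its carbonyl carbon in the trifluoroacetyl member, with the three fluorines further off, and through its methylene carbon in the ethyl member.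

Structures are not part of the comparison: reactants and products are the gas-phase ones in both media; a reaction energy is, for both members, the difference between the separate, relaxed molecules of the two sides, left-hand side subtracted from right-hand side; lower means further towards the negative; at 1.0 kcal/mol or less apart, two reaction energies are too close to call; the four reaction energies are electronic energies, computed at B3LYP-D3(BJ)/def2-SVP.

In the gas phase the trifluoroacetyl member shows a reaction energy of -62.4 kcal/mol, the ethyl member one of -53.6 kcal/mol, so that the trifluoroacetyl member lies 8.8 kcal/mol lower.

The reaction energies in a conductor-like polarizable continuum model of toluene are -57.7 kcal/mol (the trifluoroacetyl member) and -50.5 kcal/mol (the ethyl member): a difference of 7.2 kcal/mol, and the trifluoroacetyl member lies lower.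

Run the ethyl member's reaction forwards and the trifluoroacetyl member's backwards, on paper: the energy of that exchange is the ethyl member's reaction energy less the trifluoroacetyl member's.

From the gas phase to the conductor-like model of toluene, +4.7 kcal/mol is the shift of the trifluoroacetyl member's reaction energy and +3.1 kcal/mol that of the ethyl member's; with its sign, the difference is +8.8 kcal/mol before and +7.2 kcal/mol after the change, 1.6 kcal/mol apart.

For 570 pairs from 377 reactions of the class, by size, reaction energies shift by 3.7 kcal/mol in the median and differences change by 0.8 kcal/mol; eight in ten differences change by no more than 1.7 kcal/mol; of 447 pairs with a lower member in the gas phase, that member is still the lower in the conductor-like model of toluene in 423, the other one in none, and the call is too close in 24; that count includes this pair.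

If the pair is a new one of this class, take the difference as it stands in the gas phase and use that value in the conductor-like model of toluene: eight pairs out of ten stay within 1.7 kcal/mol; the lower member stays the lower in 423 of 447 pairs that can be ranked; for a single reaction energy the median shift is 3.7 kcal/mol, two times the difference's 0.8 kcal/mol or more; agreement between the two settings is counted; the accuracy of the continuum model is a separate matter.

The rule, applied to this pair, misses by 1.6 kcal/mol, within the 1.7 kcal/mol allowed; the ranking is the same both times: the trifluoroacetyl member lies lower in the gas phase and in the conductor-like model of toluene.

How often such an estimate holds was counted on some computed cases of the class; for further cases it may hold less often.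

With the geometries unchanged, a better level, ωB97M-V/def2-TZVP, gives gas-phase reaction energies of -59.7 kcal/mol for the trifluoroacetyl member and -53.5 kcal/mol for the ethyl member.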